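The structures alone are on the table: `C[c:10]1[n:5][cH:1][cH:9][n:2][n:11]1.CN(C)/[CH:8]=[CH:6]/C=O>>CN(C)[C@@H:8]1[C@H:9]2[CH:1]=[N:5][C@:10](C)([N:11]=[N:2]2)[C@H:6]1C=O`. The forecaster reasoned that the ring would act as the electron-poor four-atom component, with C10 and C9 as its ends and the nitrogen-nitrogen bridge carried along. The step drawn here, read from left to right, is a Diels-Alder reaction of an azine with an alkene. Partner A is `C[c:10]1[n:5][cH:1][cH:9][n:2][n:11]1`, which bears C1, N2, N5, C9, C10 and N11, and partner B is `CN(C)/[CH:8]=[CH:6]/C=O`, which bears C6 and C8.

Read around the ring of partner A, the six atoms run C10, N5, C1, C9, N2, N11. C10 bears the methyl group and stands between N5 and N11, and C9 is joined to C1 and N2. In partner B, C8 bears the dimethylamino group and C6 bears the aldehyde group, and a double bond joins the two carbons. Two bonds form, C10-C6 and C9-C8. C6-C8 drops to a single bond. In the drawn product N11-N2 and N5-C1 are double bonds, while C10-N11, C10-N5, N2-C9 and C1-C9 are single bonds. The methyl group stays on C10, the aldehyde group stays on C6 and the dimethylamino group stays on C8. Nothing leaves in this step, and both partners end up in one bridged product.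

The forecaster argued that the dimethylamino group would donate strongly into the double bond and make C6 the nucleophilic carbon. The forecaster reasoned that C10 would be the more electrophilic end of the ring because it stood between two nitrogens. C9 should be less activated with one nitrogen beside it. From the structures one would expect C6 to approach C10 first and C10-C6 to be well advanced at the transition state. The forecaster reasoned that C9-C8 would stay long because C8 would be the donor end and would bond only once charge had shifted. The forecaster concluded that the transition state would be early because bond formation would be strongly uneven and the long bond barely engaged. The forecaster judged that the s-cis aldehyde would reduce conjugation somewhat. The forecaster reasoned that the free-energy barrier would also have to include the entropic cost of bringing two molecules together.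

Now the computed path. The path has a single stage. The optimised saddle point has a C10-C6 distance of 1.84 Å at the transition state. The forecast of 2.05 Å for C10-C6 was 0.21 Å too long. Across the ring stands a C9-C8 distance of 2.35 Å. The forecast of 2.80 Å for C9-C8 was 0.45 Å too long. For reference, the path ends with a C10-C6 distance of 1.57 Å at the product end of the path and a C9-C8 distance of 1.60 Å.

How far have the bonds come in electronic terms? By bond order is meant the Wiberg bond order in the IAO basis, by charge the IAO charge, at B3LYP-D3(BJ)/def2-SVP. The saddle point carries C10-C6 with a bond order of 0.61 at the transition state and C9-C8 with a bond order of 0.26. C10-C6 has covered 67% of the way to its product bond order, and C9-C8 has covered 29% of the way to its product bond order. On average the two forming bonds stand at 48% of their change in bond order. The blind forecast that the transition state would be early does not hold: the transition state is central.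

The remaining bonds belong to the same event. In the ring the optimised structure has N11-N2 with a bond order of 1.65 at the transition state, N5-C1 with a bond order of 1.65 and C10-N11 with a bond order of 1.08. The other ring bonds appear as C10-N5 with a bond order of 1.12, N2-C9 with a bond order of 1.25 and C1-C9 with a bond order of 1.23. The double bond of partner B appears as C6-C8 with a bond order of 1.19.

Which pair of frontier orbitals stands closer? Partner A has the HOMO of partner A at -6.4 eV at B3LYP-D3(BJ)/def2-SVP and the LUMO of partner A at -2.1 eV at B3LYP-D3(BJ)/def2-SVP. Partner B has the HOMO of partner B at -5.8 eV at B3LYP-D3(BJ)/def2-SVP and the LUMO of partner B at -0.8 eV at B3LYP-D3(BJ)/def2-SVP. The gap from the HOMO of partner A to the LUMO of partner B at B3LYP-D3(BJ)/def2-SVP, 5.6 eV, is larger than the gap from the HOMO of partner B to the LUMO of partner A at B3LYP-D3(BJ)/def2-SVP, 3.7 eV. Between the two molecules, partner B has given up 0.30 e of charge at the transition state, and partner A has taken up 0.30 e of charge at the transition state.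

What remains is the height of the step, and the saddle point can be split by partner. Barriers are counted from the separated molecules; unless something else is named they are given in free energy (low modes after Grimme, 1 M), in the gas phase, at ωB97M-V/def2-TZVP//B3LYP-D3(BJ)/def2-SVP. The electronic distortion energy of partner B at B3LYP-D3(BJ)/def2-SVP in the gas phase, 17.6 kcal/mol, is smaller than that of partner A, 35.9 kcal/mol. The 35.9 kcal/mol of electronic energy to distort partner A, the 17.6 kcal/mol of electronic energy to distort partner B and the electronic interaction energy of -33.3 kcal/mol between them add up to the barrier of 20.2 kcal/mol in electronic energy above the separated molecules at B3LYP-D3(BJ)/def2-SVP in the gas phase. The overall step carries a 14.3 kcal/mol reaction energy in free energy (low modes after Grimme, 1 M) between the separate, relaxed molecules of the two sides at ωB97M-V/def2-TZVP//B3LYP-D3(BJ)/def2-SVP in the gas phase. The climb to the saddle point comes out as a barrier of 37.1 kcal/mol in free energy (low modes after Grimme, 1 M) above the separated molecules at ωB97M-V/def2-TZVP//B3LYP-D3(BJ)/def2-SVP in the gas phase. The blind forecast of 22.0 kcal/mol for the barrier in free energy (low modes after Grimme, 1 M) above the separated molecules at ωB97M-V/def2-TZVP//B3LYP-D3(BJ)/def2-SVP in the gas phase was 15.1 kcal/mol too low.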